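`C[C:2]1(C)[CH:5]=[CH:1][C:7](c2c(F)c(F)c(F)c(F)c2F)=[CH:6][S:3]1`

Two methyl groups sit on C2, a ring carbon bonded to S3, and S3 itself carries no group. A pentafluorophenyl ring sits on C7, while C5, C1 and C6 each bear one hydrogen. The reaction as drawn is `C[C:2]1(C)[CH:5]=[CH:1][C:7](c2c(F)c(F)c(F)c(F)c2F)=[CH:6][S:3]1>>C[C:2](C)=[CH:5]/[CH:1]=[C:7](/c1c(F)c(F)c(F)c(F)c1F)[CH:6]=[S:3]`. The step drawn here, read from left to right, is a six-electron ring opening of a 2H-thiopyran, in which the bond from sulfur to the saturated ring carbon breaks, to an open-chain thiocarbonyl compound with a cis middle double bond.

On the left stands a six-membered ring with one sulfur atom and two carbon-carbon double bonds. On the right stands an open chain with three double bonds, one of them to sulfur. Each side is one molecule, made of the same atoms. S3-C2 breaks, and this is the one link between atoms that is lost; no new link between atoms forms. The remaining changes concern which links are double. C5-C1 drops to a single bond, and C7-C6 drops to a single bond. C2-C5 rises to a double bond, C1-C7 rises to a double bond, and S3-C6 rises to a double bond. Along the product, the atoms read C2, C5, C1, C7, C6, S3, and the two ends of this chain are the two atoms of the lost bond. C2, saturated in the ring, becomes an alkene carbon at one end, and S3 becomes a terminal thiocarbonyl sulfur at the other. The pentafluorophenyl ring now stands on the middle double bond, C1-C7, at its C7 end.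

Everything here is at B3LYP-D3(BJ)/def2-SVP in the gas phase, the geometries and harmonic frequencies too; both reaction energies are differences between the reactant and the product, each at its lowest located minimum, product side less reactant side; in this class one molecule becomes another. This step has an electronic reaction energy of 12.4 kcal/mol; with zero-point energy it stands at 11.4 kcal/mol: a correction of -1.0 kcal/mol. The correction is a change in zero-point energy, the energy that every vibration keeps even at absolute zero: no molecule is gained or lost here, so the correction reflects stiffer or softer vibrations, not more or fewer of them. Whatever the class, over 14,077 computed steps in which one molecule becomes another, the largest with 26 non-hydrogen atoms, the median of the corrections is 0.0 kcal/mol and four in five fall between -0.9 kcal/mol and +1.8 kcal/mol; for a step whose class is not counted, that gives: the electronic reaction energy as it stands, margin 1.8 kcal/mol. Among 290 counted steps of this class the median correction is -1.0 kcal/mol; -1.2 kcal/mol to -0.8 kcal/mol holds four in five; this step lies inside that range. On a further step of the class the estimate of the reaction energy with zero-point energy is its electronic reaction energy less 1.0 kcal/mol, give or take 0.2 kcal/mol, as far as that range reaches from the median; the margins told here describe the correction's spread, not the reaction energy's accuracy. On this step the coarser rule adds nothing: 12.4 kcal/mol against 11.4 kcal/mol computed, 1.0 kcal/mol apart, inside the coarser rule's margin of 1.8 kcal/mol. With the class's median, 12.4 kcal/mol less 1.0 kcal/mol, the estimate for this step, 11.4 kcal/mol, meets the computed value to the tenth; on this step the class's rule is the closer of the two.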